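In `CO[C@@H](C)CCO`, labelled `C[O:8][C@H:5](CCO)[CH3:3]`, the carbon C5 carries four different partners: the methoxy oxygen O8, the hydrogen H5, the methyl carbon C3 and a two-carbon chain that ends in a hydroxyl group. The products as drawn are methane, `[CH4:3]`, and a fragment `C[O+:8]=[C-:5]CCO` in which C5 keeps only O8 and the chain. Both atoms that leave are taken from the same carbon. C5-H5 breaks, C5-C3 breaks, and C3-H5 forms, so the hydrogen passes from C5 to the departing methyl group within the same step. In the drawn product C5 bears a formal negative charge and O8 a formal positive charge, and O8-C5 rises to a double bond. The hydroxyl group and the methyl group on O8 appear unchanged on both sides of the equation. At the saddle point the reacting atoms C3, H5 and C5 form a ring of three atoms.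

Two sigma bonds at one carbon are given up and one new sigma bond is made. How high is the barrier of such a step, and how much energy separates the two ends of the path? A convention comes before the numbers: unless something else is named, an energy here is an electronic energy at B3LYP-D3(BJ)/def2-SVP in the gas phase, and a barrier is counted from the minimum at the reactant end of the path. The saddle point and the minima on both sides were optimised at B3LYP-D3(BJ)/def2-SVP; every other level enters as a single point on those geometries. For the climb from `CO[C@@H](C)CCO` the calculation gives an 84.4 kcal/mol barrier in electronic energy above the minimum at the reactant end of the path at B3LYP-D3(BJ)/def2-SVP in the gas phase. For the whole step it gives a 61.3 kcal/mol reaction energy in electronic energy between the minima at the two ends of the path at B3LYP-D3(BJ)/def2-SVP in the gas phase.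

How much does the number move when the level is changed? The level with the nearest name comes next, and the calculation gives an 84.1 kcal/mol barrier in electronic energy above the minimum at the reactant end of the path at B3LYP/def2-SVP//B3LYP-D3(BJ)/def2-SVP in the gas phase. Set against the geometry's own level, in electronic energy in the gas phase, the change from B3LYP-D3(BJ)/def2-SVP to B3LYP/def2-SVP//B3LYP-D3(BJ)/def2-SVP moves the barrier, counted from the minimum at the reactant end of the path, by 0.2 kcal/mol, which counts as about the same. The reaction energy is found as a 59.8 kcal/mol reaction energy in electronic energy between the minima at the two ends of the path at B3LYP/def2-SVP//B3LYP-D3(BJ)/def2-SVP in the gas phase.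

The next two levels share one basis set. For the first of them the calculation gives an 88.7 kcal/mol barrier in electronic energy above the minimum at the reactant end of the path at M06-2X/def2-TZVP//B3LYP-D3(BJ)/def2-SVP in the gas phase. Here, in electronic energy in the gas phase, the change from B3LYP-D3(BJ)/def2-SVP to M06-2X/def2-TZVP//B3LYP-D3(BJ)/def2-SVP raises the barrier, counted from the minimum at the reactant end of the path, by 4.3 kcal/mol. The two ends of the path are separated by a 61.7 kcal/mol reaction energy in electronic energy between the minima at the two ends of the path at M06-2X/def2-TZVP//B3LYP-D3(BJ)/def2-SVP in the gas phase.

The remaining level yields an 88.1 kcal/mol barrier in electronic energy above the minimum at the reactant end of the path at ωB97M-V/def2-TZVP//B3LYP-D3(BJ)/def2-SVP in the gas phase. As for the shift, in electronic energy in the gas phase, the change from B3LYP-D3(BJ)/def2-SVP to ωB97M-V/def2-TZVP//B3LYP-D3(BJ)/def2-SVP raises the barrier, counted from the minimum at the reactant end of the path, by 3.7 kcal/mol. For the step as a whole the calculation gives a 59.6 kcal/mol reaction energy in electronic energy between the minima at the two ends of the path at ωB97M-V/def2-TZVP//B3LYP-D3(BJ)/def2-SVP in the gas phase.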